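Notes for later. The first reaction as drawn: `[H]/[N:9]=[CH:8]/C.O=[C:1](OO)[CH3:12]>>C[CH:8]([NH:9][C:1](=O)OO)[CH3:12]`. The second reaction as drawn: `C=C(C)N=[C:11]=[O:7].N=[CH2:5]>>[H]/N=[CH:5]\[C:11](=N/C(=C)C)[OH:7]`.

Which one has the higher barrier, the first reaction, where an imine and a peroxy acid join at nitrogen while a methyl group changes carbons, or the second reaction, where an imine carbon joins an isocyanate while a hydrogen crosses to oxygen, and does the answer stay the same from electronic energy to free energy?

Start with the left side of the first reaction. One molecule is an imine with two carbons. Its carbon C8 carries a methyl group and one hydrogen and is doubly bonded to N9, and N9 carries one hydrogen of its own. The partner is a peroxy acid. Its carbonyl carbon C1 has three neighbours: the methyl carbon C12, the carbonyl oxygen, and an oxygen of the peroxy arm. That arm runs on through a second oxygen to a terminal hydrogen.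

Now the right side, which holds one molecule. C8 carries two methyl groups and one hydrogen: the methyl group it started with, plus C12, which has moved over from C1. With N9 attached, C8 is now the central carbon of an isopropyl group. N9 has kept its hydrogen and has taken C1 as a new neighbour. C1 holds on to its carbonyl oxygen and to the whole peroxy arm, and neither of those is touched.

Bond by bond: C8-C12 forms, N9-C1 forms, C12-C1 breaks, and C8-N9 drops to a single bond. That is two bonds made, one broken and one double bond taken down to single. Walk round C8, N9, C1, C12 and back to C8, and every step of the walk is one of those four bonds. That circuit is the ring of four atoms that the reacting atoms form at the saddle point, and all four are heavy atoms. New at the end are a nitrogen on the carbonyl carbon where a methyl group stood, and a branched three-carbon unit where the imine had a two-carbon one. The carbon-nitrogen double bond of the imine is gone.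

The second reaction starts from an isocyanate and an imine with one carbon. The isocyanate nitrogen bears an isopropenyl group, that is, a carbon carrying a methyl group and a terminal methylene. That nitrogen is doubly bonded to C11, and C11 is doubly bonded to O7. In the imine, C5 is doubly bonded to a nitrogen with one hydrogen on it, and C5 carries two hydrogens, one of which is H5.

The right side again holds one molecule. C5 has parted with H5 and is bonded to C11, and it keeps its other hydrogen and its double bond to nitrogen. The former H5 now sits on O7, and that gives C11 a hydroxyl group. C11 keeps its double bond to the isopropenyl nitrogen, and the isopropenyl group comes through untouched.

Bond by bond: C11-C5 forms, O7-H5 forms, C5-H5 breaks, and C11-O7 drops to a single bond. Walk round C11, C5, H5, O7 and back to C11, and again each step of the walk is one of the four bonds. That circuit is the ring of four atoms at the saddle point here, with H5 as one of its members. New at the end are a carbon-carbon link between the two former molecules, flanked by two carbon-nitrogen double bonds, and a hydroxyl group where the isocyanate had a doubly bonded oxygen.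

Side by side, then. Each left side holds an imine and a partner with a carbon doubly bonded to oxygen, and each holds eight heavy atoms. Each reaction makes two bonds, breaks one and takes one double bond down to single. The imines play different parts, though. In the first reaction the imine gives up its own double bond and the group that moves is a methyl group; in the second reaction the imine keeps its double bond and the group that moves is a single hydrogen, while the double bond that goes is the isocyanate's bond to oxygen. The peroxy arm appears in the first drawing alone, the carbon-carbon double bond of the isopropenyl group in the second alone.

Stated for the pair, in the second reaction a hydrogen is among the atoms whose bonds form or break, in the first reaction none is; both start from two molecules and end as one; the two are paired because their electronic barriers lie within 5.0 kcal/mol, their heavy atoms within three, they share no molecule and are not of one class.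

All barriers here stand at ωB97M-V/def2-TZVP on geometries from B3LYP-D3(BJ)/def2-SVP in the gas phase; each barrier is counted from the separated molecules. Zero-point and thermal terms come from a frequency calculation at B3LYP-D3(BJ)/def2-SVP, at 298.15 K.

The barrier of the first reaction, kind by kind, in kcal/mol: 79.7 (electronic energy), 80.3 (with zero-point energy), 79.3 (enthalpy), 93.6 (free energy, harmonic, 1 atm), 91.5 (free energy, low modes after Grimme, 1 M).

For the second reaction, in kcal/mol: 78.2 in electronic energy, 77.1 with zero-point energy, 75.9 as an enthalpy, 89.2 as a free energy (harmonic, 1 atm), 87.3 as a free energy (low modes after Grimme, 1 M).

Count the molecules once more in each drawing, left side against right. Moving the standard state from 1 atm to 1 M lowers both free-energy barriers by 1.9 kcal/mol at 298.15 K (RT ln 24.46): in each reaction two molecules become one saddle point. What is left of the last step once the standard state is set aside, about -0.2 in the first reaction and about -0.1 kcal/mol in the second, is the low modes' treatment after Grimme.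

The first reaction's barrier is the higher in both: by 1.5 kcal/mol in electronic energy and by 4.2 kcal/mol in free energy (low modes after Grimme, 1 M), a gap wider by 2.7 kcal/mol. Step by step, the first reaction's barrier less the second's changes by +1.7 with zero-point energy, by +0.2 on the way to enthalpy, by +1.0 on the way to free energy and by -0.2 kcal/mol in the last step: together +2.7 kcal/mol, from +1.5 kcal/mol in electronic energy to +4.2 kcal/mol in free energy (low modes after Grimme, 1 M); a plus raises the first reaction's barrier against the second's. Of the four steps zero-point energy moves the gap most; that step leads in 57 of every 100 pairs of this kind (a hydrogen at the changing bonds in one reaction alone; both from two molecules to one) drawn as this one is, computed alike, in which one step leads at all. With zero-point energy the second reaction's barrier changes by -1.1 and the first reaction's by +0.6 kcal/mol: the lower step, by 1.7 kcal/mol, is the second reaction's.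

C5-H5 is the bond that breaks in the second reaction, and it sits on the carbon of the imine partner, the atom that C11 bonds to. The first reaction has nine modes above 2,500 cm-1 in the two separate molecules and nine at the saddle point; the second has eight and seven; in both the first count equals the number of bonds to hydrogen atoms; C5-H5, the one bond to hydrogen that breaks in the second reaction, stands beside one such mode that is missing at its saddle point; the first reaction has no bond to hydrogen that breaks and keeps every such mode.

With the stretches of all bonds to hydrogen in the two drawings set apart from everything else, the first reaction's zero-point step has +0.3 from the modes above 2,500 cm-1 and +0.3 kcal/mol from all other modes together, the second's -4.2 and +3.1 kcal/mol: the part of the modes above 2,500 cm-1 is the lower in the second reaction, by 4.5 kcal/mol.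

The hydrogen H5 crosses from C5 to O7 in the second reaction, and in this pair, as in 67 of 100 of its kind, the lower zero-point step is that of the reaction with a hydrogen among the atoms whose bonds form or break; here every pair of the kind is counted, whichever step leads, and only the two zero-point steps are compared. Stretches of bonds to hydrogen make up the modes above 2,500 cm-1; the second reaction's saddle point has one such stretch fewer than the two separate molecules, that of the bond to hydrogen that breaks, and that stretch's zero-point energy comes off the barrier; all other modes together take back 2.8 kcal/mol of the 4.5 kcal/mol that the modes above 2,500 cm-1 put between the two zero-point steps.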